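Look at the reaction as drawn: `C/[N+:5]([O-:8])=[CH:2]/c1cccs1.CS[C:7]#[CH:3]>>CS[C:7]1=[CH:3][C@H:2](c2cccs2)[N:5](C)[O:8]1`. What sits on the reacting atoms? C2 carries a hydrogen and a thiophene ring, and it is double-bonded to N5, which bears a methyl group and a positive formal charge. O8, on that same nitrogen, bears the negative charge. On the other partner, C3 is the terminal alkyne carbon with its hydrogen, and C7 carries the methylthio group. Which bonds must change? C2-C3 and O8-C7 are the new bonds, C2-N5 drops to a single bond, and C3-C7 drops from a triple to a double bond. The step drawn here, read from left to right, is a 1,3-dipolar cycloaddition of a nitrone to an alkyne.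

The saddle point and the minima on both sides were optimised at B3LYP-D3(BJ)/def2-SVP, and at the saddle point the reacting atoms form a ring of five atoms. Every other level here is a single point on those structures. Two questions are open for you. How high is the barrier at each level? And how far does each single point stand from the value at the geometry's own level?

The setting, unless another is named: electronic energy, B3LYP-D3(BJ)/def2-SVP, the gas phase, with a barrier measured from the complex of the two partners. You begin with a 20.7 kcal/mol barrier at B3LYP-D3(BJ)/def2-SVP in the gas phase, in electronic energy, above the complex of the two partners. Change the basis set, and the calculation arrives at a 19.4 kcal/mol barrier at B3LYP-D3(BJ)/6-31G(d)//B3LYP-D3(BJ)/def2-SVP in the gas phase, in electronic energy, above the complex of the two partners. Beside it stands a 21.3 kcal/mol barrier at B3LYP/6-31G(d)//B3LYP-D3(BJ)/def2-SVP in the gas phase, in electronic energy, above the complex of the two partners. What about a second family of levels? There you read a 22.4 kcal/mol barrier at ωB97X-D/def2-SVP//B3LYP-D3(BJ)/def2-SVP in the gas phase, in electronic energy, above the complex of the two partners. Its partner on the other basis set comes to a 25.4 kcal/mol barrier at ωB97X-D/def2-TZVP//B3LYP-D3(BJ)/def2-SVP in the gas phase, in electronic energy, above the complex of the two partners. One level remains, with a 24.0 kcal/mol barrier at M06-2X/def2-TZVP//B3LYP-D3(BJ)/def2-SVP in the gas phase, in electronic energy, above the complex of the two partners.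

What about the product end of the path? Take the levels in the same order. You begin with a -31.0 kcal/mol reaction energy at B3LYP-D3(BJ)/def2-SVP in the gas phase, in electronic energy, between the minima at the two ends of the path. Next stands a -33.8 kcal/mol reaction energy at B3LYP-D3(BJ)/6-31G(d)//B3LYP-D3(BJ)/def2-SVP in the gas phase, in electronic energy, between the minima at the two ends of the path, and beside it a -34.4 kcal/mol reaction energy at B3LYP/6-31G(d)//B3LYP-D3(BJ)/def2-SVP in the gas phase, in electronic energy, between the minima at the two ends of the path. The second family brings a -39.1 kcal/mol reaction energy at ωB97X-D/def2-SVP//B3LYP-D3(BJ)/def2-SVP in the gas phase, in electronic energy, between the minima at the two ends of the path. Its partner on the other basis set has a -34.5 kcal/mol reaction energy at ωB97X-D/def2-TZVP//B3LYP-D3(BJ)/def2-SVP in the gas phase, in electronic energy, between the minima at the two ends of the path. The remaining level closes the row with a -34.0 kcal/mol reaction energy at M06-2X/def2-TZVP//B3LYP-D3(BJ)/def2-SVP in the gas phase, in electronic energy, between the minima at the two ends of the path.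

Now back to the barriers: how far does each single point stand from the geometry's own level? Set against B3LYP-D3(BJ)/def2-SVP, B3LYP-D3(BJ)/6-31G(d)//B3LYP-D3(BJ)/def2-SVP lowers the barrier, counted from the complex of the two partners, by 1.3 kcal/mol; both barriers are in electronic energy in the gas phase. Next, set against B3LYP-D3(BJ)/def2-SVP, B3LYP/6-31G(d)//B3LYP-D3(BJ)/def2-SVP moves the barrier, counted from the complex of the two partners, by 0.6 kcal/mol: the two values count as about the same; both barriers are in electronic energy in the gas phase. For the second family, set against B3LYP-D3(BJ)/def2-SVP, ωB97X-D/def2-SVP//B3LYP-D3(BJ)/def2-SVP raises the barrier, counted from the complex of the two partners, by 1.7 kcal/mol; both barriers are in electronic energy in the gas phase. On its other basis set, set against B3LYP-D3(BJ)/def2-SVP, ωB97X-D/def2-TZVP//B3LYP-D3(BJ)/def2-SVP raises the barrier, counted from the complex of the two partners, by 4.7 kcal/mol; both barriers are in electronic energy in the gas phase. Finally, set against B3LYP-D3(BJ)/def2-SVP, M06-2X/def2-TZVP//B3LYP-D3(BJ)/def2-SVP raises the barrier, counted from the complex of the two partners, by 3.3 kcal/mol; both barriers are in electronic energy in the gas phase.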